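Here is one starting structure with two ways to come apart, `CCC/C(C)=C1/CC(=O)O1`, and its ring has four atoms. With labels it reads `CCC/C(C)=[C:5]1/[CH2:8][C:7](=O)[O:2]1`. You can walk round the ring from O2 to C5, on to C8, on to C7 and back to O2. C7 carries the carbonyl oxygen, and C5 carries the double bond to the carbon with the methyl and propyl groups. What can a ring like this do? It can break across two bonds that face each other, and a ring of four offers you two such pairs. Both paths use the same four ring atoms; what differs between them is the pair.

Take the loss of carbon dioxide path, `CCC/C(C)=[C:5]1/[CH2:8][C:7](=O)[O:2]1>>CCCC(C)=[C:5]=[CH2:8].O=[C:7]=[O:2]`. Here C8-C7 breaks and O2-C5 breaks, while C8-C5 rises to a double bond and C7-O2 rises to a double bond. You end with `[CH2:8]=[C:5]=C(C)CCC` and `O=[C:7]=[O:2]`. C7 leaves with both oxygens, and C5 stays joined to C8.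

Now the loss of a ketene path, `CCC/C(C)=[C:5]1/[CH2:8][C:7](=O)[O:2]1>>CCCC(C)=[C:5]=[O:2].O=[C:7]=[CH2:8]`. Here C8-C5 breaks and C7-O2 breaks, while C8-C7 rises to a double bond and O2-C5 rises to a double bond. This time you end with `CCCC(C)=[C:5]=[O:2]` and `[CH2:8]=[C:7]=O`. C5 keeps O2, and C7 keeps C8. In both drawings the side chain on C5 comes through untouched.

That leaves three open questions for you. How far has each pair of bonds come at its transition state? How high is each barrier? And in what do the two transition states differ?

One convention comes in here: by bond order is meant the Wiberg bond order in the IAO basis, by charge the IAO charge, at B3LYP-D3(BJ)/def2-SVP. What do the two breaking bonds look like on the carbon dioxide side? The optimised structure has 1.77 Å for C8-C7 and 2.19 Å for O2-C5 at the transition state of the loss of carbon dioxide path. Which of the two has come further? At the transition state of the loss of carbon dioxide path, O2-C5 is further along than C8-C7. And where on the path does this saddle point stand? The transition state of the loss of carbon dioxide path is late.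

Turn to the other pair. The calculation shows 1.63 Å for C8-C5 and 2.47 Å for C7-O2 at the transition state of the loss of a ketene path. Which bond has come further here? At the transition state of the loss of a ketene path, C8-C5 is less advanced than C7-O2. Where does this saddle point stand? The transition state of the loss of a ketene path is central.

Now for the energies. What follows is electronic energy at ωB97M-V/def2-TZVP on geometries from B3LYP-D3(BJ)/def2-SVP in the gas phase wherever nothing else is named, with each barrier counted from the reactant at its lowest located minimum. How high are the two barriers? In the calculation, going from the loss of carbon dioxide path to the loss of a ketene path raises the barrier in electronic energy above the reactant at its lowest located minimum at ωB97M-V/def2-TZVP//B3LYP-D3(BJ)/def2-SVP in the gas phase by 6.3 kcal/mol, from 48.5 kcal/mol to 54.8 kcal/mol. The loss of carbon dioxide path is favoured over the loss of a ketene path, of the paths computed. The geometry's own level has a pair of figures as well: the barrier in electronic energy above the reactant at its lowest located minimum at B3LYP-D3(BJ)/def2-SVP in the gas phase on the loss of a ketene path, 52.1 kcal/mol, is higher than that on the loss of carbon dioxide path, 44.4 kcal/mol. And what about the products on each side? The computed values are these two: the reaction energy in electronic energy between the separate, relaxed molecules of the two sides at ωB97M-V/def2-TZVP//B3LYP-D3(BJ)/def2-SVP in the gas phase on the loss of a ketene path, 31.3 kcal/mol, is higher than that on the loss of carbon dioxide path, 2.0 kcal/mol.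

What differs at the two transition states, atom by atom? Begin with the two ring carbons that carry the bond between C8 and C7 in the starting ring. On C8, the charge on C8 at the transition state of the loss of carbon dioxide path, -0.39 e, is more negative than that at the transition state of the loss of a ketene path, -0.33 e. On C7, the charge on C7 at the transition state of the loss of a ketene path, 0.53 e, is more negative than that at the transition state of the loss of carbon dioxide path, 0.59 e. Move on to the ring oxygen, where the charge on O2 at the transition state of the loss of a ketene path, -0.56 e, is more negative than that at the transition state of the loss of carbon dioxide path, -0.53 e. Then comes C5, the ring carbon that bears the side chain, and here the charge on C5 at the transition state of the loss of carbon dioxide path, 0.21 e, is more negative than that at the transition state of the loss of a ketene path, 0.26 e.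

Does the charge on C5 at the transition state go along with the barrier here?

In this pair the lower barrier in electronic energy above the reactant at its lowest located minimum at ωB97M-V/def2-TZVP//B3LYP-D3(BJ)/def2-SVP in the gas phase goes with the less positive charge on C5 at the transition state.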